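We begin with the bond that forms and the bond that breaks, and both stand in one drawing: `[Pd+:2](<-[P:5](C)(C)C)([c:6]1n(Cc2cc(n3c(n2)cccc3[C@@H]2C[C@H]2C#N)=O)nc(c1)C(F)(F)F)<-[OH:1][B-:4]([c:3]1cccs1)(O)O>>[Pd:2]([c:3]1sccc1)(<-[OH:1][B:4](O)O)([c:6]1cc(C(F)(F)F)nn1Cc1nc2cccc([C@H]3[C@@H](C3)C#N)n2c(c1)=O)<-[P:5](C)(C)C` Pd2-C3 forms and C3-B4 breaks. What happens here is the transmetalation of an aryl boronate to palladium. On Pd2 we read three groups: P5, C6 of a pyrazole ring carrying a trifluoromethyl group, and O1, a hydroxyl oxygen that sits on boron and gives its electrons to the metal. P5 belongs to trimethylphosphine. The pyrazole nitrogen beside C6 carries a methylene link to a fused pair of six-membered rings, and those rings hold a cyclopropane ring with a nitrile. B4 holds O1, two further hydroxyl groups and C3 of a thiophene ring, and that thienyl ring is the group that moves, from boron to palladium. The drawing puts a positive charge on palladium and a negative charge on boron at the start, and at the end both charges are gone. OrbMol v2 (a neural network potential) produced both geometries and energies.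

Does the thienyl ring already reach the metal before the step begins? C3 already touches Pd2 at the start, though the drawing shows no bond between the two. Pd2-C3 passes from 2.35 Å through 2.11 Å at the saddle point to 2.04 Å. How far has the old bond stretched when the saddle arrives? C3-B4 moves from 1.65 Å in the first minimum to 2.03 Å at the transition state. The angle Pd2-C3-B4 moves from 84° in the first minimum to 79° at the transition state. What happens to the tie between O1 and boron? In the first minimum B4-O1 is 1.55 Å, at the transition state 1.49 Å, in the second minimum 1.40 Å. Does the pyrazole carbon hold its place on the metal while the ring crosses? In the first minimum Pd2-C6 is 1.97 Å, at the transition state 1.97 Å, in the second minimum 1.96 Å. Which groups face each other across palladium? At the saddle point C3 stands opposite P5, and O1 opposite C6. At the saddle point the angle P5-Pd2-C3 is 175°, in the second minimum 174°. The potential approximates ωB97M-V in def2-TZVPD.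

How much does the passage cost? Numbers mean gas-phase electronic energy, counted from the first minimum. The step crosses a saddle point 10.4 kcal/mol above the start. One starting conformer underlies the barrier. The step ends 6.9 kcal/mol below its start. The second minimum faces a barrier of 17.3 kcal/mol for the way back. No further arrangement of the groups round palladium was computed.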